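`O=[N+]([O-])c1cccc(/[N:6]=[CH:1]/[O:5][c:2]2ccccc2)c1`

Two six-membered carbon rings flank the reacting atoms of this step. A phenyl ring sits on O5 through its ring carbon C2, and a benzene ring carrying a nitro group sits on N6, with the nitro group meta to that nitrogen. Between O5 and N6 lies C1, a carbon that carries one hydrogen. The reaction as drawn is `O=[N+]([O-])c1cccc(/[N:6]=[CH:1]/[O:5][c:2]2ccccc2)c1>>O=[N+]([O-])c1cccc([N:6]([CH:1]=[O:5])[c:2]2ccccc2)c1`. As drawn, from left to right, this step is a Chapman rearrangement.

The reactant is an imidate of formic acid with an aryl group on each heteroatom. N6 is double-bonded to C1 and single-bonded to the nitro-bearing ring, while C1 is single-bonded to O5, and O5 links it to C2. The atoms N6, C1 and O5 make up a three-atom chain with C1 in the middle, and C2 hangs on the oxygen end of that chain. The other five carbons of the phenyl ring carry hydrogen alone, so C2 has no substituent beyond O5. One bond forms, one breaks, and two change their order. C2-O5 breaks and C2-N6 forms, so the phenyl ring passes from the oxygen end of the chain to the nitrogen end. O5-C1 rises to a double bond and C1-N6 drops to a single bond. The nitro group and its ring stand outside the changing bonds, with the same formal charges on both sides. The product is a formamide with two aryl groups on nitrogen: the new C2-N6 bond gives N6 three carbon neighbours, and C1 now bears the carbonyl oxygen O5, its hydrogen and N6.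

Both barriers are electronic energies in the gas phase, counted from the reactant at its lowest located minimum, on geometries from B3LYP-D3(BJ)/def2-SVP. This step's barrier is 45.1 kcal/mol at B3LYP-D3(BJ)/def2-SVP and 44.1 kcal/mol at B3LYP-D3(BJ)/def2-TZVP: it moves by -1.0 kcal/mol. That move has a median of -0.5 kcal/mol in its class (102 steps computed alike) and runs from -1.8 kcal/mol to +0.1 kcal/mol in eight of ten: this step lies inside that span. Between B3LYP-D3(BJ)/def2-SVP and B3LYP-D3(BJ)/def2-TZVP the class's median move is small, -0.5 kcal/mol: on a next step of this class computed alike it is the allowance that counts: 1.3 kcal/mol around the barrier at B3LYP-D3(BJ)/def2-SVP with the median added, as in eight of ten or more of these steps. For this step the sum is 44.6 kcal/mol and the barrier at B3LYP-D3(BJ)/def2-TZVP 44.1 kcal/mol: 0.5 kcal/mol apart, within the allowance.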